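Take the ring of `N#Cc1cccc([C@:6]2(c3ccccc3)[CH2:5][C:7](=O)[O:4]2)c1` and ask what is attached to each of its atoms. The ring has four members. C6 carries a phenyl ring and a cyanophenyl ring, and it is bonded to O4 and to C5. C5 is a plain methylene group lying between C6 and C7. C7 is a carbonyl carbon, and its other ring neighbour is O4.

The step as drawn is `N#Cc1cccc([C@:6]2(c3ccccc3)[CH2:5][C:7](=O)[O:4]2)c1>>N#Cc1cccc([C:6](c2ccccc2)=[CH2:5])c1.O=[C:7]=[O:4]`. As drawn, from left to right, this step is a loss of carbon dioxide from a beta-lactone ([2+2] cycloreversion to an alkene). Reading the two sides against each other, C5-C7 breaks and C6-O4 breaks. On the product side, C5-C6 gains double-bond character and O4-C7 rises to a double bond.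

What has to be known here? How high is the saddle point between these two sides, and how much of any answer belongs to the level that delivers it? The saddle point and the minima on both sides were optimised at B3LYP-D3(BJ)/def2-SVP, and each further level is a single point on those geometries. Unless something else is named, an energy here is an electronic energy at B3LYP-D3(BJ)/def2-SVP in the gas phase, and a barrier is counted from the reactant at its lowest located minimum.

A careful reader asks for the differences before accepting any value. What does the dispersion term contribute? At B3LYP-D3(BJ)/def2-SVP, in electronic energy, the D3(BJ) dispersion term lowers the barrier, counted from the reactant at its lowest located minimum, by 1.4 kcal/mol. The next level differs from the geometry's own in its basis set alone. What does that change amount to? In electronic energy in the gas phase, the change from B3LYP-D3(BJ)/def2-SVP to B3LYP-D3(BJ)/6-31G(d)//B3LYP-D3(BJ)/def2-SVP lowers the barrier, counted from the reactant at its lowest located minimum, by 1.3 kcal/mol. Three levels remain, each with another functional and a basis set of its own. What happens with the first of them? In electronic energy in the gas phase, the change from B3LYP-D3(BJ)/def2-SVP to M06-2X/6-311+G(d,p)//B3LYP-D3(BJ)/def2-SVP raises the barrier, counted from the reactant at its lowest located minimum, by 7.1 kcal/mol. And with the second? In electronic energy in the gas phase, the change from B3LYP-D3(BJ)/def2-SVP to PBE0-D3(BJ)/def2-TZVP//B3LYP-D3(BJ)/def2-SVP raises the barrier, counted from the reactant at its lowest located minimum, by 2.5 kcal/mol. And with the third? In electronic energy in the gas phase, the change from B3LYP-D3(BJ)/def2-SVP to ωB97M-V/def2-TZVP//B3LYP-D3(BJ)/def2-SVP raises the barrier, counted from the reactant at its lowest located minimum, by 7.5 kcal/mol.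

Only now come the values, taken in the same order of levels, and the question is simply how high the barrier stands at each. On the geometries optimised at B3LYP-D3(BJ)/def2-SVP, the saddle point's and those of the minima on both sides, the barrier in electronic energy above the reactant at its lowest located minimum in the gas phase comes to 28.5 kcal/mol at B3LYP-D3(BJ)/def2-SVP, 29.8 kcal/mol at B3LYP/def2-SVP, 27.1 kcal/mol at B3LYP-D3(BJ)/6-31G(d), 35.6 kcal/mol at M06-2X/6-311+G(d,p), 31.0 kcal/mol at PBE0-D3(BJ)/def2-TZVP and 36.0 kcal/mol at ωB97M-V/def2-TZVP.

A last question concerns the two ends of the step: how do the products stand against the reactant at each level? The starting figure is a reaction energy in electronic energy between the separate, relaxed molecules of the two sides at B3LYP-D3(BJ)/def2-SVP in the gas phase that comes to -12.2 kcal/mol. Beside it stands a reaction energy in electronic energy between the separate, relaxed molecules of the two sides at B3LYP/def2-SVP//B3LYP-D3(BJ)/def2-SVP in the gas phase that comes to -16.7 kcal/mol. The next entry is a reaction energy in electronic energy between the separate, relaxed molecules of the two sides at B3LYP-D3(BJ)/6-31G(d)//B3LYP-D3(BJ)/def2-SVP in the gas phase that comes to -11.0 kcal/mol. Then comes a reaction energy in electronic energy between the separate, relaxed molecules of the two sides at M06-2X/6-311+G(d,p)//B3LYP-D3(BJ)/def2-SVP in the gas phase that comes to -12.5 kcal/mol. After that the calculation has a reaction energy in electronic energy between the separate, relaxed molecules of the two sides at PBE0-D3(BJ)/def2-TZVP//B3LYP-D3(BJ)/def2-SVP in the gas phase that comes to -10.0 kcal/mol. The remaining level brings a reaction energy in electronic energy between the separate, relaxed molecules of the two sides at ωB97M-V/def2-TZVP//B3LYP-D3(BJ)/def2-SVP in the gas phase that comes to -10.9 kcal/mol.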